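Let us put on the board what the forecaster could see, and what not. It had the two reactants, `C=[CH:3][C:6](C)(N)[C:4]#[CH:9]` and `[H][H]`, the two products, `C=[CH2:3]` and `C[C:6](N)=[C:4]=[CH2:9]`, and the list of bonds that change. It had no geometry, no energy and no bond order of the saddle point.

We read the drawing ourselves. C6 carries a methyl group, an amino group, the vinyl carbon C3 and the alkyne carbon C4, and C9 sits at the open tip of the alkyne. Between reactants and products, C3-Ha forms and C9-Hb forms, while Hb-Ha breaks and C6-C3 breaks. The reacting atoms Hb, Ha, C3, C6, C4 and C9 form a ring of six atoms at the transition state.

Now the forecaster's reasoning. The forecaster judged dihydrogen to be a poor partner for such a ring, since it thought the bond strong, nonpolar and short. It reasoned that the two hydrogens would have to reach carbons set wide apart in the chain. The forecaster mistakenly thought that C6-C3 would gain no weakening from its neighbours in the reactant, though the alkyne and the amino group on C6 do weaken this bond. It expected the amino and methyl groups on C6 to help only slightly as that bond stretches. From all this it expected the barrier to be high. The forecaster assumed that the reaction would be close to thermoneutral, so it expected a transition state pulled to neither side. It pictured C6-C3 as stretched a good deal there, and it expected C9-Hb to be still long.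

The saddle point and the energies are the RGD1 data set's: electronic energies at B3LYP-D3/TZVP in the gas phase, each side as the set optimised it, each molecule on its own. The set assigned the saddle point to this reaction with a trained classifier and reports no path followed from it at a DFT level. Bond orders (Wiberg, IAO basis) and IAO charges are ours, at B3LYP-D3(BJ)/def2-SVP on the set's geometries.

We begin with the geometry of the ring. On the side of the alkyne tip, the optimised saddle point has C9-Hb at 1.43 Å at the transition state. The forecast of 1.50 Å for C9-Hb was 0.07 Å too long, which counts as a hit. Its counterpart on the vinyl side is C3-Ha at 1.39 Å, and between the two hydrogens we find Hb-Ha at 0.98 Å.

Next comes the carbon-carbon bond that has to be given up for ethylene to leave. Here the computed structure shows C6-C3 at 1.68 Å. For this distance, the forecast of 2.20 Å for C6-C3 was 0.52 Å too long.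

The bond orders speak to the same four bonds. On the two breaking bonds: the bond order of C6-C3 at the transition state, 0.78, is larger than that of Hb-Ha, 0.42. Put as shares of each bond's change, Hb-Ha has made 58% of its change in bond order at the transition state, and C6-C3 has made 19% of its change in bond order. For the two new bonds to hydrogen, C3-Ha has made 48% of its change in bond order, and C9-Hb has made 43% of its change in bond order. We can set each of these two new bonds beside the carbon-carbon one: C3-Ha is further along than C6-C3 at the transition state, and at the transition state, C9-Hb is further along than C6-C3. The skeleton between C6 and C9 has a C6-C4 bond order of 1.12 at the transition state and a C9-C4 bond order of 2.44. As one figure for the evenness of the whole ring, we get a synchronicity of 0.82 at the transition state.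

Where, then, does the saddle point sit between the two sides? The four forming and breaking bonds have made 42% of their change in bond order on average at the transition state. The blind forecast that the transition state would be central holds: the saddle point is central.

What remains on the board is the energies. The balance between the two sides is a reaction energy that comes to -22.2 kcal/mol. At this level, the reaction lies further downhill than the forecaster's guess of close to thermoneutral. For the way back, ethylene and the aminoallene face a reverse barrier of 76.4 kcal/mol above the separate products. In the forward direction the calculation gives a 54.2 kcal/mol barrier above the separate reactants. On that height, the blind forecast of 60.0 kcal/mol for the barrier was 5.8 kcal/mol too high.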